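What has to happen to the bonds in `O=[C:6]1[O:3][C@H:4]2[CH:10]=[CH:11][C@:2]1(C(F)(F)F)[CH:7]=[C:1]2C(F)F>>O=[C:6]=[O:3].FC(F)[c:1]1[cH:4][cH:10][cH:11][c:2](C(F)(F)F)[cH:7]1`, read from left to right, and what sits at each labelled atom?

The bonds to be broken are C2-C6 and C4-O3. The step drawn here, read from left to right, is a retro-Diels-Alder loss of carbon dioxide from the bicyclic adduct of a 2-pyrone and an alkyne.

Look at the reactant, `O=[C:6]1[O:3][C@H:4]2[CH:10]=[CH:11][C@:2]1(C(F)(F)F)[CH:7]=[C:1]2C(F)F`, as a bicycle with C2 and C4 as its bridgeheads. Three bridges join them: O3 with the carbonyl carbon C6, the alkene unit C10 and C11, and the alkene unit C1 and C7. Each of its rings is six-membered. The bridgehead C2 carries the trifluoromethyl group, and the bridgehead C4 carries one hydrogen. C1, the neighbour of C4, carries the difluoromethyl group, while C7, lying between C1 and C2, carries one hydrogen. C10 and C11 carry one hydrogen each.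

The product side holds no bond between atoms that are unbonded in the reactant. One product, `O=[C:6]=[O:3]`, is carbon dioxide: C6 parts from C2, O3 parts from C4, and O3-C6 rises to a double bond, matching the double bond that C6 has to its carbonyl oxygen on the left. The other product, `FC(F)[c:1]1[cH:4][cH:10][cH:11][c:2](C(F)(F)F)[cH:7]1`, is a benzene bearing both fluorinated groups, its ring running C1, C4, C10, C11, C2, C7. In that ring, C2-C11, C2-C7, C10-C4 and C4-C1 gain double-bond character, and C11-C10 and C7-C1, drawn double in the reactant, become ring bonds of the benzene.

Each reaction energy is taken between the separate, relaxed molecules of the two sides; all energies are electronic energies in the gas phase; the two levels differ in how the energy is computed, not in the structures: the geometries are those of B3LYP-D3(BJ)/def2-SVP. At M06-2X/def2-TZVP this step's reaction energy is -48.5 kcal/mol; at ωB97M-V/def2-TZVP it is -45.7 kcal/mol; that is a shift of +2.8 kcal/mol. Within the class, over 367 counted steps, shifts run from +2.4 kcal/mol to +3.2 kcal/mol in eight cases of ten, with a median of +2.7 kcal/mol; this step, one of those counted, lies inside that span. For a further step of this class, its reaction energy at M06-2X/def2-TZVP plus 2.7 kcal/mol stands for the one at ωB97M-V/def2-TZVP, usually to within 0.5 kcal/mol, that span's farthest reach from its median; it is the shift's spread that the margin measures: how near either level comes to the true value is another matter. This step by the rule: -48.5 kcal/mol plus 2.7 kcal/mol comes to -45.8 kcal/mol; the value computed at ωB97M-V/def2-TZVP is -45.7 kcal/mol; the two values lie 0.1 kcal/mol apart, inside the margin.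

How often such an estimate holds was counted on some computed cases of the class; for further cases it may hold less often.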